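Two bonds have to break in `C=[C:5]1[O:9][C:7](=O)[C@@:4]1(C)c1ccccn1>>C=[C:5]=[C:4](C)c1ccccn1.O=[C:7]=[O:9]`: C4-C7 and O9-C5. As drawn, from left to right, this step is a loss of carbon dioxide from a 4-alkylidene beta-lactone to an allene. The reactant `C=[C:5]1[O:9][C:7](=O)[C@@:4]1(C)c1ccccn1` holds a four-membered ring of three carbons and one oxygen, and the ring atoms run C4, C7, O9, C5 and back to C4. C7 is the carbonyl carbon of the ring's ester group, with a double bond to an oxygen outside the ring and single bonds to O9 and C4. C5 carries a double bond to a methylene end and single bonds to O9 and C4. C4 is a quaternary stereocentre: beside its two ring neighbours it bears a methyl group and a pyridine ring, attached through the carbon next to the pyridine nitrogen. The two breaking bonds lie across the ring from each other, and the two remaining ring bonds, C4-C5 and C7-O9, end up in separate molecules. No bond forms between atoms that are unbonded in the reactant. C4-C5 rises to a double bond in the allene `C=[C:5]=[C:4](C)c1ccccn1`, where C5 stands between two double bonds. C7-O9 rises to a double bond in carbon dioxide, `O=C=O`. In this class one molecule passes through the saddle point; level, geometries and harmonic frequencies: B3LYP-D3(BJ)/def2-SVP, gas phase; both barriers count from the reactant at its lowest located minimum. The zero-point energy is the vibrational energy left at absolute zero; the saddle point's share less the starting point's is added to the electronic barrier. A correction of -3.1 kcal/mol leads from this step's barrier of 47.6 kcal/mol in electronic energy to 44.5 kcal/mol with zero-point energy. 60 steps of the class are counted: their median correction is -3.0 kcal/mol, and four of five run from -3.3 kcal/mol to -2.7 kcal/mol; this step's correction lies inside that range. Taking 3.0 kcal/mol off the electronic barrier of each of these steps gave the one with zero-point energy to within 0.3 kcal/mol in at least four cases in five: the margin to keep. The rule's answer for this step is 44.6 kcal/mol, the calculated barrier 44.5 kcal/mol; they part by 0.1 kcal/mol: inside the margin.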